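I have this reaction in front of me: which bonds change, and how high is its barrier?

Start with the groups that sit on the reacting atoms in the drawn reaction: `C[N-:6][N+:9]#[C:3]C(F)(F)F.CCC[CH:1]=[CH2:5]>>CCC[C@@H:1]1[C:3](C(F)(F)F)=[N:9][N:6](C)[CH2:5]1`.

The step drawn here, read from left to right, is a 1,3-dipolar cycloaddition of a nitrile imine to an alkene.

Take the left-hand molecule, `C[N-:6][N+:9]#[C:3]C(F)(F)F`. Its three reacting atoms form the chain N6, N9, C3. N6 carries a methyl group and the formal negative charge. N9 carries the formal positive charge and bears no substituent: its two neighbours are N6 and C3. C3 is joined to N9 by a triple bond, and its other neighbour is the carbon of a trifluoromethyl group.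

The partner is `[CH2:5]=[CH:1]CCC`, with its double bond between C1 and C5. C5 is the terminal methylene end, with two hydrogens and no other group. C1 bears one hydrogen and a straight propyl chain.

Now the changes. Two bonds form, and each joins one molecule to the other: C3-C1 and N6-C5. The carbon end of the chain thus bonds to the alkene carbon that bears the propyl chain, and the nitrogen end bonds to the methylene end. C1-C5 drops to a single bond. C3-N9, triple as drawn on the left, is a double bond on the right. At the saddle point, the reacting atoms C1, C3, N9, N6 and C5 form a ring of five atoms.

The product is a neutral molecule with a new five-membered ring, in which C3 bears the trifluoromethyl group, N6 bears the methyl group, and C1 is a stereocentre that bears the propyl chain.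

Both barriers count from the separated molecules, at B3LYP-D3(BJ)/def2-SVP in the gas phase, with geometries and harmonic frequencies of that level; in this class two molecules meet at the saddle point. Added here is the change in zero-point energy, the energy that a molecule's vibrations keep even at absolute zero. 2.2 kcal/mol in electronic energy, 2.9 kcal/mol with zero-point energy: a correction of +0.7 kcal/mol. 176 reactions of the class are counted: their median correction is +1.4 kcal/mol, and four of five run from +0.8 kcal/mol to +1.6 kcal/mol. What to try on a further reaction of the class: add 1.4 kcal/mol, allow a margin of 0.6 kcal/mol; at least four cases in five stayed inside that. Here: 3.6 kcal/mol by the sum, 2.9 kcal/mol by the calculation: 0.7 kcal/mol apart, outside the margin.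

How often such an estimate holds was counted on some computed cases of the class; for further cases it may hold less often.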